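Which bonds must be made and which broken in `C1C[C:7]([CH3:1])=[C:9]([N-:5][N+:4]#[C:8]C2OCCO2)C1>>C1C[C:7](=[CH2:1])/[C:9](=[N:5]\[N:4]=[CH:8]\C2OCCO2)C1`? One of each: H1-C8 forms and H1-C1 breaks. As drawn, from left to right, this step is a [1,6] shift of hydrogen from a methyl group, cis to the dipole on the far carbon of the vinyl group, to the nitrile carbon of an N-vinyl nitrile imine, giving an azine. This shift is one of two rival steps of this nitrile imine, and this calculation does not show it to beat the other, ring closure to a 4H-pyrazole.

What do you see on the left? You see a cyclopentene ring, with C7 and C9 as its two doubly bonded carbons. C7 carries the methyl carbon C1, and C9 carries the chain of N5, N4 and C8. N5 bears the negative formal charge and N4 the positive one, and N4-C8 is drawn as a triple bond. C8 holds one substituent, a dioxolane ring joined through the carbon that lies between its two oxygen atoms.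

And the right side? There you have a neutral azine, with the charges on N5 and N4 gone. C1-C7 rises to a double bond, and C1 is a methylene end on the ring. C7-C9 drops to a single bond. C9-N5 rises to a double bond, and N4-C8 is drawn as a double bond.

What sits at the two carbons that trade the hydrogen? C1 starts with three hydrogens, H1 among them, and keeps two. C8 ends with the former H1 as its one hydrogen, beside the dioxolane ring.

The geometries come from B3LYP-D3(BJ)/def2-SVP and stay the same at both levels; each reaction energy is taken between the reactant and the product, each at its lowest located minimum; the comparison is of electronic energies in the gas phase. This step's reaction energy reads -19.5 kcal/mol at B3LYP-D3(BJ)/def2-SVP and -21.0 kcal/mol at B3LYP-D3(BJ)/def2-TZVP: a shift of -1.5 kcal/mol. For this class (99 counted steps), the shift has a median of -1.4 kcal/mol, eight of ten from -1.9 kcal/mol to -0.7 kcal/mol; this step is among those counted and lies inside that span. Given a further step of the class, the reaction energy at B3LYP-D3(BJ)/def2-TZVP is estimated as the one at B3LYP-D3(BJ)/def2-SVP less 1.4 kcal/mol, usually to within 0.7 kcal/mol (how far that span reaches from its median); the margin tells how well the one level can stand in for the other in this class, not how accurate either is. Worked on this step, -19.5 kcal/mol less 1.4 kcal/mol makes -20.9 kcal/mol, against -21.0 kcal/mol at B3LYP-D3(BJ)/def2-TZVP; the difference, 0.1 kcal/mol, is inside the margin; taken over unchanged, the value at B3LYP-D3(BJ)/def2-SVP would lie 1.5 kcal/mol from the one at B3LYP-D3(BJ)/def2-TZVP.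

How often such an estimate holds was counted on some computed cases of the class; for further cases it may hold less often.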